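`CC(=O)Oc1cccc([C:8]#[N+:7][S-:2])c1.Cl[C:4]#[CH:9]`

Could you walk me through what happens when this nitrile sulfide meets the chlorinated alkyne?

Gladly; let us begin with what the drawing itself shows. In the molecule with the benzene ring, C8 carries that ring, and the ring bears an ester group, attached through its oxygen, in the meta position relative to C8. The ester group is bonded to none of the atoms that react; the ring links it to C8. C8 is triply bonded to N7, which carries a formal positive charge, and N7 is bonded to S2, which carries a formal negative charge. S2 has no other neighbour. In the other molecule, C4 carries the chlorine, C9 carries a hydrogen, and a triple bond joins the two. Here is the step as drawn: `CC(=O)Oc1cccc([C:8]#[N+:7][S-:2])c1.Cl[C:4]#[CH:9]>>CC(=O)Oc1cccc(-[c:8]2[n:7][s:2][cH:9][c:4]2Cl)c1`.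

As drawn, from left to right, this step is a 1,3-dipolar cycloaddition of a nitrile sulfide to an alkyne.

Now read the right-hand side. The product holds a five-membered ring with one nitrogen and one sulfur in it. Going round that ring you meet C8, N7, S2, C9 and C4. C8 keeps the benzene ring, C4 keeps the chlorine, and C9 keeps its hydrogen. Two new bonds close the ring: C8-C4 forms, and S2-C9 forms. C8-N7 and C4-C9, drawn triple on the left, stand as ring bonds on the right.

To follow the path we need two conventions. Energies are given in electronic energy at B3LYP-D3(BJ)/def2-SVP in the gas phase, unless something else is named, and a barrier is counted from the complex of the two partners. Also, by bond order is meant the Wiberg bond order in the IAO basis, by charge the IAO charge.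

Begin with the two pairs of atoms that must end up bonded, C8 with C4 and S2 with C9. 1% into the stretch of the path in which the bonds change, the electronic energy at B3LYP-D3(BJ)/def2-SVP in the gas phase stands at 11.4 kcal/mol above the complex of the two partners; C8-C4 is 2.71 Å long (bond order 0.05), S2-C9 is 2.85 Å long (0.08).

Where does the transition state lie? The transition state comes at 23% of the stretch of the path in which the bonds change. Judged by how far the bond changes have come, the transition state is early.

How high is the barrier at that point? The calculation finds a barrier in electronic energy above the complex of the two partners at B3LYP-D3(BJ)/def2-SVP in the gas phase that comes to 16.4 kcal/mol. Beside it stands a barrier in electronic energy above the complex of the two partners at ωB97M-V/def2-TZVP//B3LYP-D3(BJ)/def2-SVP in the gas phase that comes to 18.5 kcal/mol. The path runs in one stage.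

Now look once more at C8-C4 and S2-C9, the two bonds of the new ring. 75% into the stretch of the path in which the bonds change, the electronic energy at B3LYP-D3(BJ)/def2-SVP in the gas phase stands at 37.6 kcal/mol below the complex of the two partners; C8-C4 is 1.59 Å long (bond order 1.02), S2-C9 is 2.19 Å long (0.92).

The point at 75% of that stretch is not the path's end: its energy stands 38.2 kcal/mol above the minimum at the product end of the path. The step carries a reaction energy of -75.8 kcal/mol in electronic energy between the minima at the two ends of the path at B3LYP-D3(BJ)/def2-SVP in the gas phase. With the geometries unchanged, a better level, ωB97M-V/def2-TZVP, gives this step a reaction energy of -84.3 kcal/mol.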